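In the reaction `CC(=O)c1ccc([CH2:6][CH2:8][O:7][C:1](C)=[O:2])cc1>>C[C:1]([OH:2])=[O:7].CC(=O)c1ccc([CH:6]=[CH2:8])cc1`, the bonds H6-C6 and C8-O7 have to break and the new bond H6-O2 has to form. As drawn, from left to right, this step is an ester pyrolysis (syn elimination of an acid from a carboxylic or carbonic ester). The structures show what each label stands for: C6 is attached to the benzene ring and carries H6, C8 carries the ester oxygen O7, and O2 is the carbonyl oxygen on C1. H6 therefore has to pass from a carbon atom to an oxygen atom of the ester group. In the drawn products, C6-C8 rises to a double bond, O7-C1 gains double-bond character and C1-O2 drops to a single bond. At the transition state the reacting atoms H6, C6, C8, O7, C1 and O2 form a ring of six atoms.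

How high does this saddle point lie? And how does that height depend on the kind of energy quoted and on the point from which the count begins? What follows is electronic energy at ωB97M-V/def2-TZVP on geometries from B3LYP-D3(BJ)/def2-SVP in the gas phase, with each barrier counted from the reactant at its lowest located minimum, wherever nothing else is named. For the bare electronic energy, the calculation finds a barrier that comes to 48.6 kcal/mol above the reactant at its lowest located minimum, in electronic energy at ωB97M-V/def2-TZVP//B3LYP-D3(BJ)/def2-SVP in the gas phase.

This saddle point can be quoted in several other ways, and each kind of energy has its own figure. The first step along this ladder brings a barrier that comes to 44.0 kcal/mol above the reactant at its lowest located minimum, in electronic energy with zero-point energy at ωB97M-V/def2-TZVP//B3LYP-D3(BJ)/def2-SVP in the gas phase. Next comes a barrier that comes to 44.0 kcal/mol above the reactant at its lowest located minimum, in enthalpy at ωB97M-V/def2-TZVP//B3LYP-D3(BJ)/def2-SVP in the gas phase. The following rung is a barrier that comes to 44.2 kcal/mol above the reactant at its lowest located minimum, in free energy (harmonic, 1 atm) at ωB97M-V/def2-TZVP//B3LYP-D3(BJ)/def2-SVP in the gas phase. Stated as a shift, at B3LYP-D3(BJ)/def2-SVP in the gas phase, free energy (harmonic, 1 atm) in place of electronic energy lowers the barrier, counted from the reactant at its lowest located minimum, by 4.4 kcal/mol. The treatment of the low modes is the next setting, and it yields a barrier that comes to 44.0 kcal/mol above the reactant at its lowest located minimum, in free energy (low modes after Grimme, 1 atm) at ωB97M-V/def2-TZVP//B3LYP-D3(BJ)/def2-SVP in the gas phase.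

One setting remains. A standard state is the reference to which a free energy refers, and for a dissolved species that reference is a fixed molar concentration, in place of a fixed gas pressure. On this reference, the harmonic treatment gives a barrier that comes to 44.2 kcal/mol above the reactant at its lowest located minimum, in free energy (harmonic, 1 M) at ωB97M-V/def2-TZVP//B3LYP-D3(BJ)/def2-SVP in the gas phase. The low-mode treatment gives a barrier that comes to 44.0 kcal/mol above the reactant at its lowest located minimum, in free energy (low modes after Grimme, 1 M) at ωB97M-V/def2-TZVP//B3LYP-D3(BJ)/def2-SVP in the gas phase.

From which point is the barrier counted? A single molecule enters this step, and its lowest minimum has served as the zero so far. The path has a starting point of its own, and from there the count gives a barrier that comes to 47.0 kcal/mol above the minimum at the reactant end of the path, in electronic energy at ωB97M-V/def2-TZVP//B3LYP-D3(BJ)/def2-SVP in the gas phase.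

Where does the step lead? The step has an 8.1 kcal/mol reaction energy between the minima at the two ends of the path, in electronic energy at B3LYP-D3(BJ)/def2-SVP in the gas phase. It also has an 8.8 kcal/mol reaction energy between the minima at the two ends of the path, in electronic energy at ωB97M-V/def2-TZVP//B3LYP-D3(BJ)/def2-SVP in the gas phase.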